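Which bonds have to be made and broken in `[BH3-:4][NH3+:6].c1ccc(/[CH:9]=[N:8]/c2ccco2)cc1>>[BH2:4][NH2:6].c1ccc([CH2:9][NH:8]c2ccco2)cc1`, and between which named atoms?

The step drawn here, read from left to right, is a transfer of two hydrogens from an amine borane to an imine.

Two bonds form, H6-N8 and H4-C9, and two bonds break, H6-N6 and B4-H4. The C9-N8 double bond drops to a single bond. The pairing is as follows: H4 starts on boron and ends on carbon, and H6 starts on one nitrogen and ends on the other.

The amine borane `[BH3-:4][NH3+:6]` is one molecule, with boron and nitrogen joined by the B4-N6 bond. B4 carries three hydrogens, one of them H4, and a formal negative charge. N6 carries three hydrogens, one of them H6, and a formal positive charge. The two hydrogens that change partners therefore stand at opposite ends of the B4-N6 bond. The other two hydrogens on B4 and the other two on N6 stay where they are.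

The imine `[CH:9](=[N:8]\c1ccco1)/c1ccccc1` holds the two atoms that take up these hydrogens, and it carries no formal charge. C9 bears one hydrogen and a phenyl ring and is double-bonded to N8. N8 bears a furan ring, attached through the ring carbon next to the ring oxygen, and has no hydrogen. The phenyl ring has six carbons. The furan ring has five ring atoms, four carbons and one oxygen. Neither ring has a bond that changes.

New in the amine `c1ccc([CH2:9][NH:8]c2ccco2)cc1` are H4-C9 and H6-N8: C9 now bears two hydrogens, the phenyl ring and N8, and N8 bears the former H6, C9 and the furan ring. In the second product, `[BH2:4][NH2:6]`, B4 and N6 each bear two hydrogens, and both formal charges are gone. The B4-N6 bond is drawn as a single bond on both sides of the arrow.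

Counted from the separated molecules; in this class two molecules meet at the saddle point; all at B3LYP-D3(BJ)/def2-SVP, geometries and harmonic frequencies too, as ideal gases at 298.15 K and 1 atm each. The Gibbs free energy of activation is the electronic barrier plus the changes in zero-point energy and thermal enthalpy, plus the entropy term, which is minus the temperature times the change in entropy. In electronic energy 7.8 kcal/mol, in free energy 17.2 kcal/mol: this reaction's correction comes to +9.4 kcal/mol. The entropy term alone comes to +11.8 kcal/mol: at the saddle point two molecules move as one unit, and free motion has turned into vibration. 51 reactions of the class are counted: their median correction is +10.0 kcal/mol, and four of five run from +9.1 kcal/mol to +11.7 kcal/mol; here it lies inside that range. What to try on a further reaction of the class: add 10.0 kcal/mol, allow a margin of 1.7 kcal/mol; at least four cases in five stayed inside that. 7.8 kcal/mol plus 10.0 kcal/mol makes 17.8 kcal/mol; computed: 17.2 kcal/mol; the gap, 0.6 kcal/mol, lies inside the margin.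

How often such an estimate holds was counted on some computed cases of the class; for further cases it may hold less often.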